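`C[C:8](C)(Cl)[C:9](=O)[N:1]=[N+:3]=[N-:2]>>C[C:8](C)(Cl)[N:1]=[C:9]=O.[N:3]#[N:2]`

`C[Si](C)(C)O[C:8](C)(C)[C:9](=O)[N:1]=[N+:3]=[N-:2]>>C[Si](C)(C)O[C:8](C)(C)[N:1]=[C:9]=O.[N:3]#[N:2]`

Taken from left to right as drawn, the one reaction is a Curtius rearrangement and so is the other.

One group separates the two structures: the chloro member has a chlorine atom on C8, and the trimethylsiloxy member has a trimethylsiloxy group there, bonded to C8 through its oxygen. Each left-hand side is a single molecule, an acyl azide. Its carbonyl carbon C9 is bonded to C8 and to N1, and N1 starts the azide chain that runs on through N3 to N2. Each right-hand side is two separate molecules: an isocyanate and a molecule of nitrogen made up of N3 and N2. Both members make and lose the same bonds. C8-N1 is the new bond on the right-hand side. C8-C9 is gone, and so is N1-N3, which is what parts the nitrogen molecule from the rest. C9-N1 rises to a double bond, and N3-N2 rises to a triple bond. The changed group sits directly on C8, one of the atoms whose bonds change, on both sides of each reaction. On the left-hand side C9 is its neighbour's partner across C8; on the right-hand side N1 has taken that place.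

The four numbers rest on the structures optimised in the gas phase; for both members the reaction energy is taken between the separate, relaxed molecules of the two sides, right-hand side less left-hand side; a difference of 1.0 kcal/mol or less is too close to call; above that, the lower reaction energy is the more negative or less positive one; neither the kind of energy nor the level changes: each number is an electronic reaction energy at B3LYP-D3(BJ)/def2-SVP.

In the gas phase the reaction energy of the chloro member is -47.1 kcal/mol and that of the trimethylsiloxy member -48.6 kcal/mol: a difference of 1.5 kcal/mol, and the trimethylsiloxy member lies lower.

In a conductor-like polarizable continuum model of toluene, -46.5 kcal/mol is computed as the reaction energy of the chloro member, -48.5 kcal/mol as that of the trimethylsiloxy member; the trimethylsiloxy member's reaction energy is the lower of the two, by 2.0 kcal/mol.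

The trimethylsiloxy member's reaction energy less the chloro member's equals the energy of an exchange on paper, in which the trimethylsiloxy member's reaction runs forwards and the chloro member's backwards.

On going from the gas phase to the conductor-like model of toluene the reaction energy of the chloro member shifts by +0.6 kcal/mol, the one of the trimethylsiloxy member by +0.1 kcal/mol; that takes the difference from -1.5 kcal/mol to -2.0 kcal/mol: a change of 0.5 kcal/mol.

For this class the count runs over 297 pairs, which draw on 203 reactions: signs aside, the median is 0.3 kcal/mol for a reaction energy's shift and 0.2 kcal/mol for a difference's change, and 0.5 kcal/mol bounds the change in eight pairs out of ten; a lower member can be named in the gas phase in 148 pairs: in the conductor-like model of toluene the same member is lower in 139, the other in none, and the call is too close in 9; that count includes this pair.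

For a pair of the class that was not counted, carry the difference in the gas phase over unchanged; eight times out of ten the difference in the conductor-like model of toluene lies within 0.5 kcal/mol of that; of the 148 ranked pairs the ranking survives in 139; for a single reaction energy the median shift is 0.3 kcal/mol, above the difference's 0.2 kcal/mol yet under two times that; whether the continuum model is right in itself, these counts do not say.

Carried over unchanged, this pair's difference would be off by 0.5 kcal/mol, within the 0.5 kcal/mol allowed; in the gas phase as in the conductor-like model of toluene, the lower reaction energy belongs to the trimethylsiloxy member.

How often such an estimate holds was counted on some computed cases of the class; for further cases it may hold less often.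

B3LYP-D3(BJ)/def2-SVP puts the gas-phase reaction energies too high: on the same geometries ωB97M-V/def2-TZVP gives -56.5 kcal/mol for the chloro member and -58.6 kcal/mol for the trimethylsiloxy member.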